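On seeing `CC(C)(C)O[C@@:4](Oc1ccccc1)([N@@H+:9]1C[C@H](c2c[nH]c3cc(Br)ccc23)NC(=O)[C@H]1c1c[nH]c2cc(Br)ccc12)[O-:10].c1cc[c:1](=[O:3])[nH:11]c1>>c1c2c(c[nH]c2cc(Br)c1)[C@H]1C[N:9]([C@@:4](Oc2ccccc2)([OH:10])OC(C)(C)C)[C@@H](C(=O)N1)c1c2ccc(Br)cc2[nH]c1.c1[c:1]([OH:3])[n:11]ccc1`, the forecaster judged that adjacent charges on the single carbon C4 should be very unfavourable in the gas phase.

The change drawn is a proton relay via 2-pyridone that turns a zwitterionic tetrahedral adduct into the neutral one.

Which bonds have to change? In the substrate O10 carries the negative charge and N9 the positive one, and both sit on C4. A tert-butoxy group and a phenoxy group complete the four substituents of that carbon. N9 holds H9. In the pyridone N11 holds H11, and C1 carries O3. Two bonds form, O10-H11 and H9-O3, and two break, N9-H9 and N11-H11. In the products O10 bears the former H11, O3 bears the former H9, and N9 and N11 bear no hydrogen. The ring of the substrate has six atoms and carries two bromoindolyl groups.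

How high should the barrier be? The forecaster argued that O10 should be a strong base towards the acidic hydrogen of the pyridone. It reasoned that three electronegative oxygens on C4 should make the ammonium unusually acidic. The forecaster concluded that the barrier should be small.

How far should each proton have moved at the saddle point? The forecaster judged the alkoxide to be the strongest driving partner. It expected H11 to be largely on O10 at the saddle. O10-H11 should be only slightly stretched beyond a normal hydroxyl bond. It expected the growing charge on O3 to pull H9 from N9. H9-O3 should be forming there, with H9 partly held by N9.

How high is the barrier in the calculation? The source of both energies and geometries is a neural network potential named OrbMol v2. On this question, the scale is gas-phase free energy (298 K, 1 atm, low modes treated after Grimme), from the reactant-side minimum; at the reactant end the molecules form one complex. The substrate and the pyridone face a 2.2 kcal/mol barrier. The blind guess of 3.0 kcal/mol for the barrier lies 0.8 kcal/mol over the calculated value. For the step as drawn there is a -1.9 kcal/mol reaction energy from start to end of the path, the products staying together as one complex. One conformer and arrangement of the partners was followed, and a lower one is not ruled out.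

What do the bonds look like at the saddle point? The bond orders are of Wiberg's kind, taken from GFN2-xTB. The two bonds that break show an N9-H9 bond order of 0.37 in the transition structure and an N11-H11 bond order of 0.63. The two forming bonds show an O10-H11 bond order of 0.25 and an H9-O3 bond order of 0.49. Beside them stand a C4-O10 bond order of 1.19 and an O3-C1 bond order of 1.31.

Where do the protons stand in ångström? The reactant side has N9-H9 measuring 1.05 Å at the path's reactant end and an N11-H11 distance of 1.04 Å in the path's first minimum. The product side has O10-H11 of length 1.00 Å in the path's last minimum and an H9-O3 distance of 0.99 Å at the end of the path. Of the two bonds that break, N9-H9 at the saddle, 1.34 Å, is longer than N11-H11, 1.13 Å.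

Turn to the bond on O10, where the optimised structure has O10-H11 of length 1.39 Å at the saddle point. The guess of 1.12 Å for O10-H11 is 0.27 Å shorter than the calculated value.

Then to the bond on O3, where the saddle point has H9-O3 of length 1.17 Å at the transition state. The guess of 1.35 Å for H9-O3 is 0.18 Å longer than the calculated value. The potential was trained to match ωB97M-V in def2-TZVPD. The energy of the saddle point was lowered by three tenths of a kcal/mol, a correction fitted to DFT on steps of this kind.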